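`O=[C:6](C(F)(F)F)[O-:8].C=C[CH2:7][F:3]`

Which bonds have to be made and which broken? O8-C7 forms, and C7-F3 breaks. That is read straight off the reaction, `O=[C:6](C(F)(F)F)[O-:8].C=C[CH2:7][F:3]>>C=C[CH2:7][O:8][C:6](=O)C(F)(F)F.[F-:3]`. The carboxylate `O=[C:6](C(F)(F)F)[O-:8]` carries its formal negative charge on O8, and O8 is bonded to the carbonyl carbon C6, which also bears the trifluoromethyl group. The other partner, `C=C[CH2:7][F:3]`, has the methylene carbon C7 bonded to F3 on one side and to a vinyl group on the other. In the products C7 is attached to O8 in the ester `C=CCOC(=O)C(F)(F)F`, and F3 leaves with the negative charge as `[F-]`.

The drawing tells what changes and is silent on the rest. How do the two bonds at C7 stand at points along the way? Where on the path does the transition state lie? How high is the barrier? Each of these needs a number, and each number needs a convention.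

What has to be known about the bookkeeping, then? For the bonds, bond orders are Wiberg bond orders in the IAO basis and charges are IAO charges. For the energies, the level is B3LYP-D3(BJ)/ma-def2-SVP (with p functions on hydrogen) in a conductor-like polarizable continuum model of acetonitrile and the energies are given in electronic energy, unless something else is named; a barrier is counted from the complex of the two partners; the geometries were optimised in that medium too.

Does the path pass through anything between the complex and the products? In the calculation the path has a single stage. With that settled, the thing to look at is C7 itself, with its oxygen contact on one side and its fluorine on the other, at a point on the way up: 25% into the stretch of the path in which the bonds change, the electronic energy at B3LYP-D3(BJ)/ma-def2-SVP (with p functions on hydrogen) in a conductor-like polarizable continuum model of acetonitrile stands at 17.7 kcal/mol above the complex of the two partners; O8-C7 is 2.27 Å long (bond order 0.11), C7-F3 is 1.72 Å long (0.58).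

A single point does not say how each bond proceeds. Where is the midpoint of each change? For the bond to fluorine, C7-F3 reaches half of its change at 41% of the stretch of the path in which the bonds change. For the bond to oxygen, O8-C7 reaches half of its change at 63% of that stretch.

Where is the top of the path? The computed profile says that the transition state lies at 59% of that stretch. What do the two distances and bond orders at C7 look like there? At the saddle point, 59% into the stretch of the path in which the bonds change, the electronic energy at B3LYP-D3(BJ)/ma-def2-SVP (with p functions on hydrogen) in a conductor-like polarizable continuum model of acetonitrile stands at 26.3 kcal/mol above the complex of the two partners; O8-C7 is 1.96 Å long (bond order 0.38), C7-F3 is 2.08 Å long (0.25). How is such a transition state to be classed? By the calculation's own criterion, judged by how far the bond changes have come, the transition state is central.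

What remains is the height, and a sceptic asks whether one method is enough to trust it. On the optimised geometries the climb comes out as a 26.3 kcal/mol barrier in electronic energy above the complex of the two partners at B3LYP-D3(BJ)/ma-def2-SVP (with p functions on hydrogen) in a conductor-like polarizable continuum model of acetonitrile. A second functional on the same geometries yields a 33.0 kcal/mol barrier in electronic energy above the complex of the two partners at ωB97M-V/def2-TZVP//B3LYP-D3(BJ)/ma-def2-SVP (with p functions on hydrogen) in a conductor-like polarizable continuum model of acetonitrile.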